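What exactly do people mean by "the barrier" when the silicon in `CC[C:2](=[O:1])/[C:9](C)=[C:4](/C)[O:7][SiH:6](C)C` moves from one oxygen to the other?

Begin with the bonds that have to change. O1-Si6 forms and O7-Si6 breaks, so Si6 passes from O7 to O1 and ends up in `CC/[C:2]([O:1][SiH:6](C)C)=[C:9](\C)[C:4](C)=[O:7]`. In the same step, C4-O7 rises to a double bond and O1-C2 drops to a single bond. C2-C9 rises to a double bond, and C9-C4 drops to a single bond. C2 carries an ethyl group, while C4 and C9 carry a methyl group each. Si6 keeps its hydrogen and its two methyl groups throughout.

Three questions are open. How high is the saddle point on the way from one oxygen to the other? What becomes of that height as we change the kind of energy? And from which point on the path do we count?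

One convention comes ahead of any number: unless something else is named, an energy here is an electronic energy at ωB97M-V/def2-TZVP on geometries from B3LYP-D3(BJ)/def2-SVP in the gas phase, and a barrier is counted from the reactant at its lowest located minimum. For the passage of Si6, the calculation finds a barrier in electronic energy above the reactant at its lowest located minimum at ωB97M-V/def2-TZVP//B3LYP-D3(BJ)/def2-SVP in the gas phase that comes to 5.7 kcal/mol.

Now take the kinds of energy one at a time. Zero-point energy is the next term, and with it the step has a barrier in electronic energy with zero-point energy above the reactant at its lowest located minimum at ωB97M-V/def2-TZVP//B3LYP-D3(BJ)/def2-SVP in the gas phase that comes to 5.7 kcal/mol. In the same comparison, going from electronic energy to electronic energy with zero-point energy at B3LYP-D3(BJ)/def2-SVP in the gas phase moves the barrier, counted from the reactant at its lowest located minimum, by 0.0 kcal/mol, which counts as about the same.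

Enthalpy comes next, with a barrier in enthalpy above the reactant at its lowest located minimum at ωB97M-V/def2-TZVP//B3LYP-D3(BJ)/def2-SVP in the gas phase that comes to 5.0 kcal/mol. On the same question, going from electronic energy to enthalpy at B3LYP-D3(BJ)/def2-SVP in the gas phase moves the barrier, counted from the reactant at its lowest located minimum, by 0.7 kcal/mol, which counts as about the same.

The free energy of activation is the free-energy difference between the saddle point and the starting minimum, the quantity that enters the rate constant of a step. For this transfer it is a barrier in free energy (harmonic, 1 atm) above the reactant at its lowest located minimum at ωB97M-V/def2-TZVP//B3LYP-D3(BJ)/def2-SVP in the gas phase that comes to 6.8 kcal/mol. Put as a shift, going from electronic energy to free energy (harmonic, 1 atm) at B3LYP-D3(BJ)/def2-SVP in the gas phase raises the barrier, counted from the reactant at its lowest located minimum, by 1.1 kcal/mol.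

The low modes can be treated in another way, and then the step has a barrier in free energy (low modes after Grimme, 1 atm) above the reactant at its lowest located minimum at ωB97M-V/def2-TZVP//B3LYP-D3(BJ)/def2-SVP in the gas phase that comes to 6.4 kcal/mol. Put as a shift, going from electronic energy to free energy (low modes after Grimme, 1 atm) at B3LYP-D3(BJ)/def2-SVP in the gas phase moves the barrier, counted from the reactant at its lowest located minimum, by 0.7 kcal/mol, which counts as about the same.

The standard state is the last item on this list. The harmonic treatment then gives a barrier in free energy (harmonic, 1 M) above the reactant at its lowest located minimum at ωB97M-V/def2-TZVP//B3LYP-D3(BJ)/def2-SVP in the gas phase that comes to 6.8 kcal/mol. With the other treatment of the low modes, the step has a barrier in free energy (low modes after Grimme, 1 M) above the reactant at its lowest located minimum at ωB97M-V/def2-TZVP//B3LYP-D3(BJ)/def2-SVP in the gas phase that comes to 6.4 kcal/mol.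

That leaves the starting point of the count. Only one molecule is involved here, and the minimum at the reactant end of the path is a starting point of its own, from which the calculation counts a barrier in electronic energy above the minimum at the reactant end of the path at ωB97M-V/def2-TZVP//B3LYP-D3(BJ)/def2-SVP in the gas phase that comes to 5.7 kcal/mol.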